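Which bonds have to be made and broken in `C[Se@:1](=[O:2])[CH2:5][CH2:7]c1ccccn1>>C[Se:1][OH:2].c1ccc([CH:7]=[CH2:5])nc1`, and which molecules stand on its two sides? The step drawn here, read from left to right, is a selenoxide syn elimination. H7-O2 is the new bond, and H7-C7 and C5-Se1 break. C7-C5 rises to a double bond, and Se1-O2 drops to a single bond. The reacting atoms Se1, O2, H7, C7 and C5 form a ring of five atoms at the transition state. On the left stands one molecule, `C[Se@:1](=[O:2])[CH2:5][CH2:7]c1ccccn1`, a selenoxide with O2 on selenium. Se1 is drawn as a stereocentre, and a methyl group sits on it. C5 and C7 are the two methylene carbons of the chain that links Se1 to a pyridine ring, a six-membered ring with one nitrogen. C5 is the carbon bound to Se1. C7 is bound to the ring carbon next to that nitrogen, and H7 is one of the two hydrogens on C7. On the right stand two molecules. One is `C[Se:1][OH:2]`, a selenenic acid, in which O2 carries the former H7 and Se1 is no longer a stereocentre. The other is `[CH2:5]=[CH:7]c1ccccn1`, a vinylpyridine, whose vinyl group is made up of C7 and C5, with C5 as the terminal methylene carbon and C7 as the carbon bound to the ring, carrying one hydrogen. Throughout this class one molecule becomes two; both reaction energies are taken between the separate, relaxed molecules of the two sides, the reactant side's energy being taken off the product side's; the level is B3LYP-D3(BJ)/def2-SVP in the gas phase, for geometries and harmonic frequencies too. This step's reaction energy: 1.5 kcal/mol in electronic energy, -0.5 kcal/mol with zero-point energy; the correction is -2.0 kcal/mol. The correction is a change in zero-point energy, the energy that every vibration keeps even at absolute zero: one molecule ends as two, so some vibrations have turned into free motion, and the product side holds less zero-point energy. Across all classes, over 8,144 computed steps in which one molecule becomes two (none larger than 24 non-hydrogen atoms), the median of the corrections is -3.8 kcal/mol and four in five fall between -5.0 kcal/mol and -2.4 kcal/mol; for any such step of a class not counted here: take 3.8 kcal/mol off its electronic reaction energy; margin 1.4 kcal/mol. Counting this class alone, 106 steps give a median correction of -2.3 kcal/mol, four in five between -2.7 kcal/mol and -1.9 kcal/mol; the step told here stands inside that range. The finer rule puts the reaction energy with zero-point energy of a further step of the class at its electronic reaction energy less 2.3 kcal/mol, margin 0.4 kcal/mol, as far as that range reaches from the median; the two margins come from how far the corrections scatter; the error of the level itself is in neither. The coarser rule, worked on this step, gives -2.3 kcal/mol where the calculation has -0.5 kcal/mol: 1.8 kcal/mol apart, outside the coarser rule's margin of 1.4 kcal/mol. The class's rule on this step: 1.5 kcal/mol less 2.3 kcal/mol gives -0.8 kcal/mol, 0.3 kcal/mol from the computed -0.5 kcal/mol, inside the class's margin of 0.4 kcal/mol; the nearer estimate is the class's.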